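Which bonds change when the ring opens in `CS[C@@H:8]1[CH:4]=[CH:6][CH2:1]1>>CS/[CH:8]=[CH:4]/[CH:6]=[CH2:1]`, and how high is the barrier of this step?

The bond to be broken is C8-C1, the ring bond between the carbon that carries the methylthio group and the methylene carbon. What has to be made is a second bond at two places: C8-C4 rises to a double bond and C6-C1 rises to a double bond, while C4-C6 drops to a single bond. No atom acquires a new neighbour.

In the reactant the four ring carbons run C8, C4, C6, C1 and back to C8, and the one double bond of the cyclobutene ring lies between C4 and C6. C8 holds the methylthio group and one hydrogen, C1 holds two hydrogens, and C4 and C6 hold one hydrogen each. Every bond of the four-membered ring therefore changes. No hydrogen moves and the methylthio group stays on C8, so the product is an isomer of the reactant: an open chain of the same four carbons in the same sequence, with a double bond at each end and a single bond in the middle. C1 ends as a terminal methylene group, and C8 ends as a doubly bonded carbon that carries sulfur. C8 is a stereocentre as drawn in the reactant and no stereocentre in the product, where the drawing places sulfur and C6 on opposite sides of the C8-C4 double bond.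

Each number in a solvent rests on single points at the gas-phase geometries, in electronic energy at B3LYP-D3(BJ)/def2-SVP, and is set against the gas phase; the barrier is counted from the minimum at the reactant end of the path; up to 0.5 kcal/mol counts as about the same. The calculation finds a barrier of 27.1 kcal/mol in the gas phase. With the conductor-like model, acetonitrile raises the barrier by 0.3 kcal/mol; toluene raises it by 0.2 kcal/mol: both count as about the same as in the gas phase. With SMD, acetonitrile raises the barrier by 0.8 kcal/mol; toluene raises it by 0.8 kcal/mol. For toluene SMD leaves the barrier 0.6 kcal/mol above the conductor-like model's, the larger of the two gaps between the models. The charges are IAO charges. The labelled atoms are the four ring carbons as drawn, C8, C4, C6 and C1, and the bonds that change at them are C8-C1, which breaks, C8-C4 and C6-C1, which rise to double bonds, and C4-C6, which drops to a single bond. Signs aside, the labelled atoms bear 0.15 e more charge at the transition state than at the reactant end of the path. Of every 100 steps computed alike whose labelled atoms bear over 0.10 e more charge, signs aside, at the transition state, acetonitrile in the conductor-like model lowers the barrier in 64, leaves it about the same in 20 and raises it in 16: this step is one of the 20 with about the same barrier; in SMD acetonitrile raises this step's barrier.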